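In `C/[CH:5]=[CH:4]/[CH:6]=[CH2:7].Fc1c(F)c(F)c(C[CH:1]=[O:9])c(F)c1F>>C[C@@H:5]1[CH:4]=[CH:6][CH2:7][C@@H:1](Cc2c(F)c(F)c(F)c(F)c2F)[O:9]1`, a methyl group sits on C5 at one end of the diene chain, C7 is a bare methylene end, and C1, the aldehyde carbon, bears a methylene group that links it to a pentafluorophenyl ring. C7-C1 and C5-O9 form as new bonds. C1-O9 drops to a single bond, as do C7-C6 and C4-C5, while C6-C4 rises to a double bond, so a six-membered ring closes. As drawn, from left to right, this step is a hetero-Diels-Alder reaction of a diene with a heterodienophile.

From the structures the forecaster reasoned that the benzyl group lay out of conjugation with the carbonyl. The forecaster expected it to activate the aldehyde only weakly by induction. Thermal addition of such an ordinary aldehyde to an open-chain diene was expected to be sluggish. Turning two pi bonds into two sigma bonds should release energy. The forecaster reasoned that the release would stay below that of an all-carbon ring because the new carbon-oxygen bond was weak relative to the carbonyl pi bond.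

To put numbers on the step, here the level is ωB97M-V/def2-TZVP//B3LYP-D3(BJ)/def2-SVP in the gas phase, energies are told in electronic energy and a barrier is measured from the separated molecules, save where something else is named. In the calculation the exo transition state, whose reacting atoms form a ring of six atoms, shows a barrier of 23.3 kcal/mol at ωB97M-V/def2-TZVP//B3LYP-D3(BJ)/def2-SVP in the gas phase, in electronic energy, above the separated molecules. The blind forecast of 28.0 kcal/mol for the barrier in electronic energy above the separated molecules at ωB97M-V/def2-TZVP//B3LYP-D3(BJ)/def2-SVP in the gas phase proved 4.7 kcal/mol too high.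

The same saddle point can be described by other kinds of energy. Adding the zero-point term gives a barrier of 25.5 kcal/mol at ωB97M-V/def2-TZVP//B3LYP-D3(BJ)/def2-SVP in the gas phase, in electronic energy with zero-point energy, above the separated molecules. Enthalpy gives a barrier of 24.6 kcal/mol at ωB97M-V/def2-TZVP//B3LYP-D3(BJ)/def2-SVP in the gas phase, in enthalpy, above the separated molecules. The next kind is free energy, with a barrier of 38.8 kcal/mol at ωB97M-V/def2-TZVP//B3LYP-D3(BJ)/def2-SVP in the gas phase, in free energy (harmonic, 1 atm), above the separated molecules. The treatment of low modes then gives a barrier of 39.9 kcal/mol at ωB97M-V/def2-TZVP//B3LYP-D3(BJ)/def2-SVP in the gas phase, in free energy (low modes after Grimme, 1 atm), above the separated molecules. The standard state of a free energy names the reference condition of each species: a fixed pressure for a gas, a fixed molar concentration for a dissolved species. On the molar reference the harmonic treatment gives a barrier of 36.9 kcal/mol at ωB97M-V/def2-TZVP//B3LYP-D3(BJ)/def2-SVP in the gas phase, in free energy (harmonic, 1 M), above the separated molecules. The low-mode treatment on that reference gives a barrier of 38.0 kcal/mol at ωB97M-V/def2-TZVP//B3LYP-D3(BJ)/def2-SVP in the gas phase, in free energy (low modes after Grimme, 1 M), above the separated molecules.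

The zero of the count is open to choice as well: the two partners can start apart or as the complex that they form. Counting from that complex, the calculation has a barrier of 26.1 kcal/mol at ωB97M-V/def2-TZVP//B3LYP-D3(BJ)/def2-SVP in the gas phase, in electronic energy, above the complex of the two partners. The same start gives a barrier of 29.2 kcal/mol at ωB97M-V/def2-TZVP//B3LYP-D3(BJ)/def2-SVP in the gas phase, in free energy (low modes after Grimme, 1 M), above the complex of the two partners.

The step ends in the dihydropyran ring. The step has a -25.9 kcal/mol reaction energy at ωB97M-V/def2-TZVP//B3LYP-D3(BJ)/def2-SVP in the gas phase, in electronic energy, between the minima at the two ends of the path. It also has a -22.7 kcal/mol reaction energy at B3LYP-D3(BJ)/def2-SVP in the gas phase, in electronic energy, between the minima at the two ends of the path. It further has a -29.7 kcal/mol reaction energy at ωB97M-V/def2-TZVP//B3LYP-D3(BJ)/def2-SVP in the gas phase, in electronic energy, between the separate, relaxed molecules of the two sides. The blind forecast of -18.0 kcal/mol for the reaction energy in electronic energy between the separate, relaxed molecules of the two sides at ωB97M-V/def2-TZVP//B3LYP-D3(BJ)/def2-SVP in the gas phase proved 11.7 kcal/mol too high.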